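Let us put `C[CH2:5][O:7][CH2:9][CH:6]=[O:4]` on the board and read it as drawn. C5 carries a methyl group, the hydrogen H5 and the ether oxygen O7. On the other side of O7 sits the methylene carbon C9, and C9 is joined to the aldehyde carbon C6 with its carbonyl oxygen O4. So we have an ether whose one arm ends in an aldehyde and whose other arm is an ethyl group.

Now the products, `C[CH:5]=[O:7]` and `[OH:4][CH:6]=[CH2:9]`. To get there, H5 has to travel from carbon to the carbonyl oxygen. C5-H5 breaks. O4-H5 forms. O7-C9 breaks, and that is what cuts the molecule into two fragments. The remaining changes are in the drawn bond orders. C5-O7 rises to a double bond. C9-C6 rises to a double bond. C6-O4 drops to a single bond. We count the atoms involved: O4, C6, C9, O7, C5, H5. At the saddle point these reacting atoms form a ring of six atoms.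

The saddle point and the minima on both sides of it are optimised at B3LYP-D3(BJ)/def2-SVP, and every other level we look at is a single point on those geometries. Before any energy goes on the board we fix our convention: barriers are counted from the minimum at the reactant end of the path; unless something else is named they are given in electronic energy, in the gas phase, at B3LYP-D3(BJ)/def2-SVP.

What is open, then? How high is the climb for moving H5 and cutting the ether bond in the same step? How far does that number depend on the level named beside it? What does the dispersion term contribute here?

We take the shifts before the barriers, starting with the dispersion term. For this saddle point, at B3LYP-D3(BJ)/def2-SVP, in electronic energy, the D3(BJ) dispersion term moves the barrier, counted from the minimum at the reactant end of the path, by 0.3 kcal/mol, which counts as about the same.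

Next we keep the geometries and change the level. As the calculation has it, set against B3LYP-D3(BJ)/def2-SVP, M06-2X/def2-TZVP//B3LYP-D3(BJ)/def2-SVP raises the barrier, counted from the minimum at the reactant end of the path, by 8.0 kcal/mol, both in electronic energy in the gas phase. For the remaining level, set against B3LYP-D3(BJ)/def2-SVP, ωB97M-V/def2-TZVP//B3LYP-D3(BJ)/def2-SVP raises the barrier, counted from the minimum at the reactant end of the path, by 7.7 kcal/mol, both in electronic energy in the gas phase.

With the shifts written down, we can put the barriers themselves next to the arrow, in the same order of levels. In full, on the geometries optimised at B3LYP-D3(BJ)/def2-SVP, the saddle point's and those of the minima on both sides, the barrier in electronic energy above the minimum at the reactant end of the path in the gas phase comes to 53.0 kcal/mol at B3LYP-D3(BJ)/def2-SVP, 53.3 kcal/mol at B3LYP/def2-SVP, 61.0 kcal/mol at M06-2X/def2-TZVP and 60.7 kcal/mol at ωB97M-V/def2-TZVP.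

That leaves the two ends of the path: how does the pair of fragments compare in energy with the intact ether? At the geometry's own level we find a reaction energy in electronic energy between the minima at the two ends of the path at B3LYP-D3(BJ)/def2-SVP in the gas phase that comes to 1.3 kcal/mol. Leaving out the dispersion term, we get a reaction energy in electronic energy between the minima at the two ends of the path at B3LYP/def2-SVP//B3LYP-D3(BJ)/def2-SVP in the gas phase that comes to 0.0 kcal/mol. The third entry in our column is a reaction energy in electronic energy between the minima at the two ends of the path at M06-2X/def2-TZVP//B3LYP-D3(BJ)/def2-SVP in the gas phase that comes to 2.9 kcal/mol. The fourth entry is a reaction energy in electronic energy between the minima at the two ends of the path at ωB97M-V/def2-TZVP//B3LYP-D3(BJ)/def2-SVP in the gas phase that comes to 2.0 kcal/mol.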